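Which bonds have to be made and broken in `CC/[CH:7]=[N+:6](/C)[O-:9].C[C:2]#[C:8]CO>>CC[C@H:7]1[N:6](C)[O:9][C:2](C)=[C:8]1CO`, and what can I carry from its barrier to a further step of its kind?

Two bonds have to be made, C7-C8 and O9-C2. The step drawn here, read from left to right, is a 1,3-dipolar cycloaddition of a nitrone to an alkyne. In the nitrone, C7 carries an ethyl group and one hydrogen and is double-bonded to N6. N6 carries a methyl group and O9, with a formal positive charge on N6 and a formal negative charge on O9. The alkyne is an open-chain alcohol: its triple bond joins C2, which bears a methyl group, to C8, which bears a hydroxymethyl group. Nothing is broken outright as drawn: C7-N6 drops to a single bond, and C8-C2 drops to a double bond. The product is drawn with neither formal charge, and N6 is a neutral nitrogen bonded to C7, O9 and its methyl group. Its ring holds five atoms, in the order C7, N6, O9, C2, C8. C7 is a stereocentre in the product, bearing its hydrogen, the ethyl group, N6 and C8.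

Nothing was optimised in a solvent model: the gas-phase geometries are kept, and the energy in such a model is computed on them as they are; barriers are told in electronic energy, at B3LYP-D3(BJ)/def2-SVP; each barrier stands above the separated molecules. This step's barrier stands at 9.3 kcal/mol in the gas phase and at 11.3 kcal/mol in a conductor-like polarizable continuum model of toluene; the shift with the change of medium is +2.0 kcal/mol. In the class as counted, 474 steps, the median of the shifts is +2.1 kcal/mol, and +1.3 kcal/mol to +2.7 kcal/mol is the span of eight in ten; this step, itself counted, lies within that span. Turning to a further step of this class, the barrier in the conductor-like model of toluene is estimated as the one in the gas phase plus 2.1 kcal/mol; the margin on that is 0.8 kcal/mol (so far does the span reach from its median); the margin speaks of the shift alone and leaves open whether the continuum model is right. With this step's own numbers the rule reads 9.3 kcal/mol plus 2.1 kcal/mol, or 11.4 kcal/mol; in the conductor-like model of toluene the calculation finds 11.3 kcal/mol; the gap, 0.1 kcal/mol, lies inside the margin; the barrier in the gas phase, left as it is, lies 2.0 kcal/mol from the value computed in the conductor-like model of toluene.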